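A dimethylsilyl group on oxygen, a methyl group on nitrogen and a difluoromethyl group on the imine carbon are the groups around the reacting atoms in `C/[N:7]=[C:8](C(F)F)/[CH:3]=[CH:5]\[O:6][SiH:2](C)C>>C[N:7](/[C:8](C(F)F)=[CH:3]\[CH:5]=[O:6])[SiH:2](C)C`. The step drawn here, read from left to right, is a 1,5-shift of a silyl group from oxygen to nitrogen.

The reactant is an open-chain molecule, and a chain of five atoms runs through it: O6, C5, C3, C8, N7. At one end, O6 is bonded to C5 and to Si2, and Si2 carries two methyl groups and one hydrogen. C5 and C3 each carry one hydrogen and are joined by a double bond, so this end of the molecule is a silyl enol ether. At the other end, C8 carries the difluoromethyl group, has no hydrogen and is double-bonded to N7, so this end is an imine. N7 bears the methyl group and C8 and nothing else. A single bond between C3 and C8 links the two halves, and the two double bonds of the chain are conjugated. Neither structure carries a formal charge.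

Silicon changes partners: N7-Si2 forms and O6-Si2 breaks. Its two methyl groups and its hydrogen stay on it. The other four changes lie in the chain. C8-C3 rises to a double bond, and C5-O6 rises to a double bond. N7-C8 drops to a single bond, and C3-C5 drops to a single bond.

In the product, N7 is an amine nitrogen bearing the silyl group, the methyl group and C8. C8 keeps the difluoromethyl group and is now an alkene carbon, so the nitrogen sits on a carbon-carbon double bond. C5 with its hydrogen and O6 now make up an aldehyde. No atom enters or leaves, so the product is an isomer of the reactant.

B3LYP-D3(BJ)/def2-SVP for energies, geometries and harmonic frequencies alike, an ideal gas at 298.15 K and 1 atm; in this class one molecule passes through the saddle point, and barriers count from the reactant at its lowest located minimum. Added here are the changes in zero-point energy and thermal enthalpy and the entropy term, which is minus the temperature times the change in entropy. In electronic energy 3.8 kcal/mol, in free energy 6.4 kcal/mol: this reaction's correction comes to +2.6 kcal/mol. By itself the entropy term is +2.9 kcal/mol: on one molecule's way to the saddle point, translation and nearly all rotation stay as they were. Over 46 counted reactions of the class: a median of +2.3 kcal/mol, +1.7 kcal/mol to +3.6 kcal/mol for four in five; here it lies inside that range. Among these reactions a correction of +2.3 kcal/mol brought the electronic barrier to the one in free energy, within a margin of 1.3 kcal/mol, in at least four cases in five. Here: 3.8 kcal/mol plus 2.3 kcal/mol makes 6.1 kcal/mol, against 6.4 kcal/mol computed: 0.3 kcal/mol apart, inside the margin.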